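The bonds to be made and broken are named by the drawing `CC(C)(C)c1cccc([S@H+:8][SiH2-:5])c1>>CC(C)(C)c1cccc([S:8][SiH3:5])c1`: Si5-H8 forms and S8-H8 breaks. The step drawn here, read from left to right, is a shift of a hydrogen from sulfur to silicon in the Lewis adduct of a silylene with a single thiol molecule, the second half of the insertion into the S-H bond, computed in the gas phase. The reactant, `CC(C)(C)c1cccc([S@H+:8][SiH2-:5])c1`, is a single molecule built on a benzene ring. The ring carries a tert-butyl group on one carbon and, in the meta position to it, the sulfur atom S8. As drawn, S8 has three bonds, to that ring carbon, to H8 and to Si5, and it carries a formal positive charge. Si5 carries a formal negative charge and also has three bonds, to S8 and to two hydrogens of its own. The two charged atoms are neighbours, and H8 stands on the sulfur end of that pair. The reacting atoms are three: S8, Si5 and H8, with H8 as the atom that changes partner. The product, `CC(C)(C)c1cccc([S:8][SiH3:5])c1`, has Si5-H8 as its new bond: Si5 now bears three hydrogens besides S8, S8 bears only the ring and Si5, and neither atom carries a formal charge. In the steps of this class one molecule passes through the saddle point; either barrier is a height above the reactant at its lowest located minimum; energies, harmonic frequencies and geometries are from B3LYP-D3(BJ)/def2-SVP, the gas ideal, 1 atm, 298.15 K. To the electronic barrier are added the changes in zero-point energy and thermal enthalpy and the entropy term, which is minus the temperature times the change in entropy. On this step a correction of -2.4 kcal/mol links the electronic barrier, 12.9 kcal/mol, to the barrier in free energy, 10.5 kcal/mol. Counted over 141 of the class's steps, the correction has a median of -2.2 kcal/mol; the middle four fifths reach from -2.8 kcal/mol to -1.7 kcal/mol; the step told here lies inside that range. For a further step of the class: its electronic barrier less 2.2 kcal/mol, margin 0.6 kcal/mol: enough in at least four of five counted steps. Checked on this step itself: 10.7 kcal/mol from the rule, 10.5 kcal/mol from the calculation, a distance of 0.2 kcal/mol, inside the margin.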